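`[H]/N=[CH:7]\[N:4](C)[C:3](=O)[C:6](=O)O`

Which of C6-C7, C3-C6 and N4-C7 have to be made and which broken in `[H]/N=[CH:7]\[N:4](C)[C:3](=O)[C:6](=O)O>>C[N:4]=[C:3]=O.[H]/N=[CH:7]\[C:6](=O)O`, and what does each reacting atom bear on either side?

The class of this step gathers steps that start from one molecule, drawn from two public data sets and recomputed at one level, in each of which, as here, a carbon-carbon bond forms, a carbon-carbon bond breaks, a carbon-nitrogen bond breaks and a carbon-nitrogen single bond becomes a double bond. The sorting looks at the changing bonds and at which of them share an atom, at nothing beyond in the molecule; the members hold up to 10 non-hydrogen atoms.

The reactant is a derivative of oxalic acid with an amide at one end and a carboxylic acid at the other. C3 is the amide carbon: it carries a carbonyl oxygen and stands between N4 and C6. C6 is the carbon of the carboxylic acid group, with its own carbonyl oxygen and a hydroxyl group. N4 is the amide nitrogen, and it bears a methyl group besides C3 and C7. C7 bears one hydrogen and a double bond to an imine nitrogen, which carries a hydrogen of its own. C6-C7 forms between the acid carbon and the imine carbon. C3-C6 breaks, and with it the link between the two carbonyl carbons is lost. N4-C7 breaks, and N4-C3 rises to a double bond. At the saddle point the reacting atoms N4, C3, C6 and C7 form a ring of four atoms. One molecule gives two. The products are methyl isocyanate, `C[N:4]=[C:3]=O`, in which C3 now bears two double bonds, to N4 and to its oxygen, and iminoacetic acid, `[H]/N=[CH:7]\[C:6](=O)O`, in which C7 now bears the acid group in place of N4.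

Measured from the minimum at the reactant end of the path, the two barriers share one level, B3LYP-D3(BJ)/def2-SVP, which also gave geometries and harmonic frequencies; the gas counts as ideal, 1 atm, 298.15 K; in this class one molecule passes through the saddle point. A Gibbs free energy of activation adds to the electronic barrier the changes in zero-point energy, thermal enthalpy and, times minus the temperature, entropy. In free energy the barrier of this step reads 77.1 kcal/mol, in electronic energy 80.7 kcal/mol: they differ by the correction, -3.6 kcal/mol. The entropy term alone comes to -0.3 kcal/mol: a single molecule keeps its translation and nearly all its rotation on the way to the saddle point. 151 steps counted for the class: a median correction of -3.0 kcal/mol, four in five between -4.1 kcal/mol and -1.5 kcal/mol; this step's correction lies inside that range. For a further step of the class: its electronic barrier less 3.0 kcal/mol, margin 1.5 kcal/mol: enough in at least four of five counted steps. On this step the rule predicts 77.7 kcal/mol, the calculation finds 77.1 kcal/mol, 0.6 kcal/mol away, inside the margin.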